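Question: for the rearrangement `c1coc([C:3]([S:2][CH2:5][CH:9]=[CH2:4])=[CH2:1])c1>>c1coc([C:3](=[S:2])[CH2:1][CH2:4][CH:9]=[CH2:5])c1`, where along the path does the transition state lie, how high is it, and in what manner do the changing bonds reorganise?

Start with what the drawn structures show. The reactant `[CH2:4]=[CH:9][CH2:5][S:2][C:3](=[CH2:1])c1ccco1` has a sulfur atom, S2, joined on one side to C3 and on the other to the methylene carbon C5. C3 carries a furan ring with five atoms, attached through the ring carbon next to the ring oxygen, and it is doubly bonded to the terminal methylene carbon C1. C5 is the saturated end of an allyl group, which runs on through C9 to the terminal methylene carbon C4. In the product `[CH2:5]=[CH:9][CH2:4][CH2:1][C:3](=[S:2])c1ccco1` the furan ring still sits on C3. The bond C1-C4 forms and the bond S2-C5 breaks. C3-S2 rises to a double bond, as does C5-C9. C1-C3 drops to a single bond, and so does C9-C4. The reacting atoms C1, C3, S2, C5, C9 and C4 make up a ring of six atoms at the transition state, and its shape is a chair.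

What would one expect from these structures alone? The forecaster reasoned that the bond from sulfur to the allyl carbon should be long and weak. It reasoned that sulfur would tolerate partial radical or charge character readily, so cleavage should be easier to start than bond formation. The forecaster therefore expected S2-C5 to change before C1-C4 along the path. The forecaster thought that the chair would keep the two termini close, so it expected a single event with no intermediate. The forecaster argued that the furan ring should stabilise the developing thiocarbonyl and the product. From the weak bond and the comfortable product it guessed the barrier, and it expected the transition state to be central.

Now follow the path. Two conventions come first: energies are given in electronic energy at B3LYP-D3(BJ)/def2-SVP in the gas phase, unless something else is named, and a barrier is counted from the minimum at the reactant end of the path. In addition, by bond order is meant the Wiberg bond order in the IAO basis.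

Look at the distance between the two terminal carbons and at the bond from sulfur to the allyl group near the reactant end: 1% into the stretch of the path in which the bonds change, the electronic energy at B3LYP-D3(BJ)/def2-SVP in the gas phase stands at 4.5 kcal/mol above the minimum at the reactant end of the path; C1-C4 is 2.75 Å long (bond order 0.05), S2-C5 is 1.90 Å long (0.90).

Next look at the same two contacts close to the top of the profile: 51% into that stretch the energy stands at 15.9 kcal/mol; C1-C4 is 2.02 Å long (bond order 0.54), S2-C5 is 2.32 Å long (0.43).

The location of the saddle point is the next question, and the transition state comes at 45% of the stretch of the path in which the bonds change. For the height, the path has a barrier of 16.4 kcal/mol in electronic energy above the minimum at the reactant end of the path at B3LYP-D3(BJ)/def2-SVP in the gas phase. A single-point energy on the same geometry yields a barrier of 23.1 kcal/mol in electronic energy above the minimum at the reactant end of the path at ωB97M-V/def2-TZVP//B3LYP-D3(BJ)/def2-SVP in the gas phase.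

Concerning the height, the blind forecast of 27.0 kcal/mol for the barrier in electronic energy above the minimum at the reactant end of the path at B3LYP-D3(BJ)/def2-SVP in the gas phase was 10.6 kcal/mol too high. The blind forecast that the transition state would be central holds: judged by how far the bond changes have come, the transition state is central. As to the course of the profile, the forecast that the path would run in one stage holds: the path runs in one stage. On the sequence of the two sigma bonds, the forecast that S2-C5 would change before C1-C4 along the path stays open: the calculation does not settle it.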